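Notes to self, starting from the drawing: `[cH:5]1[cH:1][n:6][n:11][cH:7][n:10]1.C[C:2](CO)=[CH2:8]>>C[C@@:2]1(CO)[C@@H:7]2[N:11]=[N:6][C@@H:1]([CH:5]=[N:10]2)[CH2:8]1`. The ring partner has six members, three carbons and three nitrogens, and each carbon carries one hydrogen and no other group. Walk round it: C5, C1, N6, N11, C7, N10, back to C5. C1 has one carbon neighbour, C5, and one nitrogen neighbour, N6. C7 stands between two nitrogens, N10 and N11. N6 and N11 are bonded to each other, while N10 stands between C5 and C7.

The other partner is an alkene with a methylene end, C8, and a substituted end, C2, which carries a methyl group and a hydroxymethyl group. The hydroxyl group has no part in the bond changes as drawn.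

Now the product. C1 and C7 lie opposite each other in the ring, three bonds apart whichever way round you count, so the alkene spans the ring: C1-C8 forms and C7-C2 forms. Two bonds form, and this pairing puts the methylene end on the carbon next to C5 and the substituted end on the carbon between the two nitrogens. C1 and C7 each end with four single bonds, which leaves two double bonds for the old ring: N6-N11 rises to a double bond and C5-N10 rises to a double bond. C1-N6, N11-C7, C5-C1 and C7-N10 drop to single bonds, and C8-C2 drops to a single bond as well. The product as drawn is a bicycle with bridgeheads C1 and C7, joined by three two-atom bridges: N6-N11, C5-N10 and C8-C2. C2 ends with four carbon neighbours.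

Energies are electronic, at B3LYP-D3(BJ)/def2-SVP; the barrier is counted from the complex of the two partners; each number in a solvent rests on single points at the gas-phase geometries and is set against the gas phase; 0.5 kcal/mol or less counts as about the same. The step in question closes C1-C8 and C7-C2. For this step the calculation finds a barrier of 22.4 kcal/mol in the gas phase. In the conductor-like model acetonitrile raises the barrier by 0.2 kcal/mol and toluene raises it by 0.1 kcal/mol: both count as about the same as in the gas phase. In SMD acetonitrile raises the barrier by 0.9 kcal/mol and toluene raises it by 1.1 kcal/mol. The two continuum models part most for toluene: SMD gives a barrier 1.0 kcal/mol higher than the conductor-like model. C2 keeps its methyl and hydroxymethyl groups through the step. The charges are IAO charges. The labelled atoms are the six ring atoms C1, C5, C7, N6, N10 and N11 and the two alkene carbons C2 and C8; at them C1-C8 and C7-C2 form, N6-N11 and C5-N10 rise to double bonds, and C1-N6, N11-C7, C8-C2, C5-C1 and C7-N10 drop to single bonds. The labelled atoms bear about as much charge, whatever its sign, at the transition state as at the reactant end of the path. Take 100 steps computed alike whose labelled atoms bear about as much charge, signs aside, at the transition state: acetonitrile in the conductor-like model lowers the barrier in 51 of them, leaves it about the same in 33 and raises it in 16; this step is among the 33 with about the same barrier; in SMD acetonitrile raises this step's barrier.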